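The question is which bonds change in the step `COC(=O)C[N+:5](=[CH2:9])[O-:7].O=C1OC[CH:2]=[CH:3]1>>COC(=O)C[N:5]1[CH2:9][C@@H:2]2COC(=O)[C@@H:3]2[O:7]1`, and how high its barrier stands.

Two new bonds have to close: C9-C2 forms and O7-C3 forms. Two double bonds become single: C9-N5 drops to a single bond and C2-C3 drops to a single bond. Nothing has to be broken outright. Read the partners from left to right. The left one is a nitrone: N5 bears the formal positive charge and carries three groups, namely O7 with the formal negative charge, the methylene carbon C9 through a double bond, and a methylene linked to a methyl ester. The chain C9, N5, O7 is the part of this molecule that reacts, and its two ends are C9 and O7. The right partner is a five-membered lactone with one carbon-carbon double bond, between C2 and C3. C3 is joined to the carbonyl carbon of the ring, and C2 is joined to the ring methylene, which carries the ring oxygen. So the two ends of the chain meet the two ends of that double bond: C9 joins C2 and O7 joins C3, which places O7 on the carbon next to the carbonyl group. Both new bonds belong to the same step. At the saddle point the reacting atoms form a ring of five atoms, and the shape is endo. The product has a new five-membered ring that runs N5, C9, C2, C3, O7 and back to N5. This ring shares the C2-C3 bond with the lactone ring, so the product is a fused bicycle. N5 and O7 carry no formal charge there, and C2 and C3 are stereocentres, each with one hydrogen.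

Energies are electronic, at B3LYP-D3(BJ)/def2-SVP; the barrier is counted from the complex of the two partners; each number in a solvent rests on single points at the gas-phase geometries and is set against the gas phase; 0.5 kcal/mol or less counts as about the same.

The calculation gives the step a barrier of 15.4 kcal/mol in the gas phase.

Acetonitrile lowers the barrier by 0.7 kcal/mol in the conductor-like model and lowers it by 1.0 kcal/mol in SMD.

Toluene lowers the barrier by 0.4 kcal/mol in the conductor-like model and lowers it by 0.6 kcal/mol in SMD: the first counts as about the same as in the gas phase.

Between the two solvents in the conductor-like model the barrier differs by 0.3 kcal/mol, which counts as about the same.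

The ester group on the side chain of N5 and the carbonyl group of the lactone stand unchanged on both sides of the drawn reaction.

The charges are IAO charges.

The labelled atoms are C2 and C3 of the lactone ring and C9, N5 and O7 of the nitrone: C9-C2 forms, O7-C3 forms, C9-N5 drops to a single bond, C2-C3 drops to a single bond, and N5-O7 is drawn single on both sides.

The labelled atoms bear 0.24 e less charge, whatever its sign, at the transition state than at the reactant end of the path.

Of every 100 steps computed alike whose labelled atoms bear over 0.10 e less charge, signs aside, at the transition state, acetonitrile in the conductor-like model lowers the barrier in 31, leaves it about the same in 35 and raises it in 34: this step is one of the 31 with the lower barrier; in SMD acetonitrile lowers this step's barrier.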